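You asked which bonds change in this step, and the drawing answers first: `[Au+:2]<-1(<-[C:5]2N(C(=C(N2C)C)C)C)<-[C:4](c2c3c(cnc2[NH2:3])Cc2c-3cccc2)#[C:1]1C>>[Au:2](<-[C:5]1N(C(C)=C(N1C)C)C)[C:4]1c2c3c(cnc2[NH2+:3][C:1]=1C)Cc1c-3cccc1`. As drawn, C1-N3 forms while Au2-C1 breaks. What happens here is the closure of a five-membered ring by a neighbouring heteroatom on a gold-bound alkyne. Now look at the metal. At the start Au2 carries a tetramethyl imidazolylidene carbene. Both geometries and energies rest on OrbMol v2 (a neural network potential). Beside that carbene, Au2 holds the alkyne side-on through C4 and C1. C1 carries a methyl group, and C4 is attached to a pyridine ring. On the ring carbon next to that attachment sits the amino group of N3, the atom that attacks. The pyridine ring belongs to a fused frame with a methylene bridge and a benzene ring, and that frame stays intact throughout the drawing.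

In the final drawing, the new ring holds C1, C4, N3 and the pair of pyridine carbons between them. N3 keeps both its hydrogens, C1 keeps its methyl group, and Au2 stays on C4 and on the carbene. C4 and C1 begin with a triple bond and end with a double bond. The plus sign sits on Au2 at the start and on N3 at the end. The whole is a singly charged cation, taken without a counterion.

The drawing leaves several things open. How far along is each bond at the top of the barrier? Does the gold let go of C1 before the nitrogen has fully arrived? What happens on the gold's other contacts? And what does the closure cost?

Take the departing contact first. Au2-C1 runs from 2.26 Å in the starting form to 2.63 Å at the top of the barrier and to 2.99 Å in the final form. The angle Au2-C4-C1 reads 100° at the top of the barrier, against 73° in the starting form and 122° in the final form. Now turn to the new bond and the alkyne. C1-N3 goes from 2.25 Å at the top of the barrier to 1.50 Å in the final form. C4-C1 runs from 1.23 Å through 1.26 Å at the top of the barrier to 1.34 Å. Last come the contacts that remain on gold. Au2-C4 passes from 2.28 Å in the starting form to 2.09 Å at the top of the barrier and to 2.06 Å in the final form. Au2-C5 is 2.03 Å in the starting form, 2.04 Å at the top of the barrier and 2.05 Å in the final form. The angle C5-Au2-C4 goes from 174° at the top of the barrier to 178° in the final form.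

That leaves the cost. OrbMol v2 approximates ωB97M-V/def2-TZVPD, and a small network taught at that level on like steps corrected the electronic energies. Zero-point energy is left out of the electronic energies. Barriers are counted from the starting form, in gas-phase electronic energy, if nothing else is said. The step passes through a saddle point 19.9 kcal/mol above the start in electronic energy. The barrier belongs to a single initial conformer. The second minimum sits 4.0 kcal/mol below the first in electronic energy. The final form faces a barrier of 23.9 kcal/mol in electronic energy for the way back. The step also carries a free energy barrier of 21.3 kcal/mol at 298 K and one atmosphere (low modes after Grimme). The thermal terms stem from the uncorrected potential. In free energy at 298 K, end minus start is 1.0 kcal/mol. Only this step of the cycle was computed.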